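One bond has to be made and one has to be broken in `COC/[CH:9]=[CH:1]/[CH2:2][N:5]=[N+:4]=[N-:7]>>COC[C@H:9]([CH:1]=[CH2:2])[N:7]=[N+:4]=[N-:5]`: N7-C9 forms and N5-C2 breaks. The step drawn here, read from left to right, is a [3,3]-sigmatropic shift of an allylic azide (Winstein rearrangement). Nothing here is taken on trust, so the atoms come one at a time. On the left of the arrow, C9 carries the methoxymethyl group and shares its double bond with C1. C2 is a methylene that holds the azide through N5. N4 stands in the middle of the three nitrogens with the formal positive charge, and N7 is the free end with the formal negative charge. Written out, the reacting chain runs C9, C1, C2, N5, N4, N7: six atoms, and the new link joins its two ends. On the right of the arrow, N7 is the nitrogen bound to C9, N5 is the free end and carries the formal negative charge, and N4 keeps the positive one. C2-C1 rises to a double bond and C1-C9 drops to a single bond, which leaves C2 as a terminal methylene. N5-N4 and N4-N7 are drawn double on both sides of the arrow.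

A drawing gives the two ends of the story and no energy at all, so the terms for the numbers come next. For the energies, what follows is electronic energy at B3LYP-D3(BJ)/def2-SVP in the gas phase wherever nothing else is named, with each barrier counted from the minimum at the reactant end of the path. For the bonds, bond orders are Wiberg bond orders in the IAO basis.

What separates N7 from C9, and N5 from C2, at a point on the climb? 23% into the stretch of the path in which the bonds change, the electronic energy at B3LYP-D3(BJ)/def2-SVP in the gas phase stands at 15.5 kcal/mol above the minimum at the reactant end of the path; N7-C9 is 2.41 Å long (bond order 0.11), N5-C2 is 1.72 Å long (0.72). The path has a single stage. Where does the transition state lie? The transition state comes at 52% of the stretch of the path in which the bonds change. And how far have the bond changes come at that saddle point? Judged by how far the bond changes have come at the transition state, 51% on average (under 40% early, over 60% late), the transition state is central; the per cent of the stretch says where it lies on the way, which is another measure. How high is the saddle point? The calculation gives a barrier in electronic energy above the minimum at the reactant end of the path at B3LYP-D3(BJ)/def2-SVP in the gas phase that comes to 23.0 kcal/mol. Beside it stands a barrier in electronic energy above the minimum at the reactant end of the path at ωB97M-V/def2-TZVP//B3LYP-D3(BJ)/def2-SVP in the gas phase that comes to 25.8 kcal/mol.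

What do N7-C9 and N5-C2 show on the other side of the transition state? 76% into the stretch of the path in which the bonds change, the electronic energy at B3LYP-D3(BJ)/def2-SVP in the gas phase stands at 17.5 kcal/mol above the minimum at the reactant end of the path; N7-C9 is 1.80 Å long (bond order 0.65), N5-C2 is 2.41 Å long (0.13). At 76% of that stretch the path is not yet at its end: the energy there lies 16.6 kcal/mol above the minimum at the product end of the path. For the step as a whole, the calculation finds a reaction energy in electronic energy between the minima at the two ends of the path at B3LYP-D3(BJ)/def2-SVP in the gas phase that comes to 0.9 kcal/mol.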